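A: Start with what is drawn. The reactant `C[CH2:3][c:1]1nn[nH:2][cH:6]1` is a five-membered ring of two carbons and three nitrogens. C1 carries the ethyl group through its methylene carbon C3. Next to C1 in the ring stands C6, which bears a hydrogen, and C6 is joined to N2, the nitrogen with the N-H bond.

B: And the product?

A: It is `C[CH2:3][C@@H:6]1[C:1]#[N+][N-][NH:2]1`. The ethyl group now sits on C6, which is drawn as a saturated stereocentre. C1 is drawn with a triple bond to a positively charged nitrogen inside the ring, and the nitrogen beyond that carries the negative charge.

B: So which bonds must change?

A: C3-C1 breaks and C3-C6 forms. C1, C3 and C6 make up a ring of three atoms at the transition state.

B: What would one expect from the structures alone?

A: A forecaster saw only the structures. The forecaster pictured C3 bridging both ring carbons at once, so it expected a single event with no intermediate. The forecaster reasoned that the ring would give up its cyclic stabilisation and that the in-ring triple bond would be costly, so the product should lie high in energy. From that it inferred that the transition state would look like the product and come late. The forecaster argued that C3 would have to loosen from C1 in order to lean toward C6, so it expected the breaking to run ahead of the forming. For the same reasons it expected a very high barrier.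

B: Then let us walk the path. Which conventions apply?

A: For the energies, barriers are counted from the minimum at the reactant end of the path; unless something else is named they are given in electronic energy, in the gas phase, at B3LYP-D3(BJ)/def2-SVP. For the bonds, by bond order is meant the Wiberg bond order in the IAO basis, by charge the IAO charge.

B: Where do C3 and its two ring partners stand at the start of the stretch?

A: The calculation gives this for the migrating carbon: 3% into the stretch of the path in which the bonds change, the electronic energy at B3LYP-D3(BJ)/def2-SVP in the gas phase stands at 63.0 kcal/mol above the minimum at the reactant end of the path; C3-C6 is 2.22 Å long (bond order 0.05), C3-C1 is 1.63 Å long (0.94).

B: Next I would look at the same two distances past the top.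

A: There the calculation finds that 74% into that stretch the energy stands at 93.6 kcal/mol; C3-C6 is 1.61 Å long (bond order 0.86), C3-C1 is 2.22 Å long (0.14).

B: How many stages does the path have between these points?

A: On that count, the blind forecast that the path would run in one stage holds: the path runs in one stage.

B: Where does the top lie?

A: According to the calculation, the transition state comes at 45% of the stretch of the path in which the bonds change. On its position, the blind forecast that the transition state would be late does not hold: judged by how far the bond changes have come, the transition state is central.

B: And the sequence of the two bond changes?

A: The calculation says that C3-C1 is half changed at 37% of the stretch of the path in which the bonds change, and that C3-C6 is half changed at 41% of that stretch. On the sequence, the blind forecast that C3-C1 would change before C3-C6 along the path stays open: the calculation does not settle it.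

B: How high is the top?

A: The calculation gives a 101.2 kcal/mol barrier in electronic energy above the minimum at the reactant end of the path at B3LYP-D3(BJ)/def2-SVP in the gas phase. With the second method on the same geometry it gives a 96.0 kcal/mol barrier in electronic energy above the minimum at the reactant end of the path at ωB97M-V/def2-TZVP//B3LYP-D3(BJ)/def2-SVP in the gas phase.

B: And the forecaster's figure?

A: On the height, the blind forecast of 80.0 kcal/mol for the barrier in electronic energy above the minimum at the reactant end of the path at B3LYP-D3(BJ)/def2-SVP in the gas phase came out 21.2 kcal/mol too low.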